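The question is how high the barrier of the following step stands and how long two of its changing bonds are at the transition state: `[nH]1c2ccnc(c2cc1)[C@]([O-:6])([NH+:7]1CCCC1)OC.[c:9]1([nH:4]cccc1)=[O:1]>>C1C[N:7]([C@](c2c3cc[nH]c3ccn2)([OH:6])OC)CC1.[c:9]1([OH:1])[n:4]cccc1`. The forecaster could see these structures, the bonds that change and what was asked, and it could see no number of the calculation. The drawing shows a proton relay through 2-pyridone that turns a zwitterionic tetrahedral adduct into the neutral form. As drawn, the substrate carries a negative charge on O6 and a positive charge on N7, and both atoms are bound to the same carbon, which also bears a methoxy group and a fused ring system. N7 belongs to a five-membered ring and bears H7. The pyridone carries H4 on N4 and a double bond from C9 to O1. Two bonds form, O6-H4 and H7-O1, and two break, N7-H7 and N4-H4. In the products O6 and N7 are uncharged, the former H4 sits on O6, the former H7 sits on O1, and O1-C9 drops to a single bond.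

The forecaster pictured the pyridone as a two-point shuttle on the substrate. The forecaster reasoned that the charge separation in the reactant would be very costly, and that removing it would make the step strongly downhill. The forecaster judged that both protons would move along contacts present in the reactant, so the barrier should be mainly the cost of reorganising the heavy atoms and shortening those contacts. The forecaster argued that O6 would be by far the strongest base present, so N4-H4 should be stretched well beyond its normal length. The forecaster reasoned that O1 would be a weak base until the ring had lost H4, so H7 should stay mostly on N7 with a long contact to O1.

The neural network potential OrbMol v2 yielded both geometries and energies. The zero is the path's first minimum, with gas-phase electronic energy, unless noted; at the start of the path the molecules lie together as a single complex. How high is the step? The computation yields a 4.4 kcal/mol barrier. The blind forecast of 2.0 kcal/mol for the barrier lay 2.4 kcal/mol too low. Next comes a -3.3 kcal/mol reaction energy from one end of the path to the other, with the products still together as one complex. The path started from a single initial conformer.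

What do the changing bonds on the substrate look like? The bond N7-H7 shows an N7-H7 distance of 1.04 Å at the start of the path and an N7-H7 distance of 1.09 Å at the transition state. The new bond to O6 has O6-H4 of length 1.14 Å in the transition structure and an O6-H4 distance of 0.99 Å at the product end of the path. The Wiberg bond orders were computed with GFN2-xTB. For these two bonds, the computed structure has an O6-H4 bond order of 0.54 at the saddle point and an N7-H7 bond order of 0.70. On the pyridone, the same structure carries an O1-C9 bond order of 1.40.

Which distances answer the two remaining questions? The ring nitrogen N4 holds H4 with N4-H4 at 1.05 Å at the reactant end of the path, against an N4-H4 distance of 1.37 Å at the transition state. The guess of 1.25 Å for N4-H4 lay 0.12 Å too short. N4-H4 in the transition state, 1.37 Å, is longer than N7-H7, 1.09 Å. The bond between the ring nitrogen and H4 has an N4-H4 bond order of 0.33 in the transition structure. The contact from H7 to the pyridone oxygen comes in with an H7-O1 bond order of 0.18. For this new bond to O1, the calculated distances are an H7-O1 distance of 1.00 Å in the path's last minimum and an H7-O1 distance of 1.51 Å at the saddle point. The forecast of 1.50 Å for H7-O1 lay 0.01 Å too short. The potential imitates ωB97M-V in def2-TZVPD. To agree with DFT on steps of this kind, the energy of the saddle point was lowered by three tenths of a kcal/mol.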